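Note to self, this one is about the two sides of a single step. On the left, in `C[C@@H:9]1[C:3](c2ccoc2)=[CH:8][CH2:2][S:5]1(=O)=O`, C9 carries a methyl group and one hydrogen and is bonded to the sulfonyl sulfur S5, and its ring neighbour C3 carries a furan ring. C2, the other carbon on S5, is a methylene with two hydrogens, and C8, between C2 and C3, has one hydrogen. The step as drawn: `C[C@@H:9]1[C:3](c2ccoc2)=[CH:8][CH2:2][S:5]1(=O)=O>>C/[CH:9]=[C:3](/c1ccoc1)[CH:8]=[CH2:2].O=[S:5]=O`. As drawn, from left to right, this step is a cheletropic loss of sulfur dioxide from a 3-sulfolene to a diene. The reactant is a five-membered ring of one sulfur and four carbons, and the sulfur holds two oxygens, each by a double bond. On the right stand two separate molecules: the open-chain diene `[CH2:2]=[CH:8]/[C:3](=[CH:9]\C)c1ccoc1` and sulfur dioxide `O=[S:5]=O`. C9-S5 breaks and C2-S5 breaks, and no new bond joins two atoms that were apart. C9-C3 rises to a double bond, C8-C2 rises to a double bond, and C3-C8 drops to a single bond. The diene chain runs C9, C3, C8, C2, with C2 as a methylene end. C9 is a stereocentre as drawn on the left and an alkene carbon on the right. The two levels differ in how the energy is computed, not in the structures: the geometries are those of B3LYP-D3(BJ)/def2-SVP; reaction energies are differences between the separate, relaxed molecules of the two sides; all energies are electronic energies in the gas phase. For this step the calculation gives a reaction energy of 4.9 kcal/mol at B3LYP/def2-SVP and of 12.8 kcal/mol at B3LYP-D3(BJ)/def2-SVP: a shift of +7.9 kcal/mol. Over 493 counted steps of this class, the shift has its median at +7.6 kcal/mol; +6.3 kcal/mol to +10.1 kcal/mol holds eight of ten; this step, one of those counted, lies inside that span. With a further step of this class in hand, the class's rule gives that step's reaction energy at B3LYP-D3(BJ)/def2-SVP as the one at B3LYP/def2-SVP plus 7.6 kcal/mol, usually to within 2.5 kcal/mol, that span's farthest reach from its median; the margin tells how well the one level can stand in for the other in this class, not how accurate either is. Applied to this step, the rule turns 4.9 kcal/mol into 12.5 kcal/mol (plus 7.6 kcal/mol), where B3LYP-D3(BJ)/def2-SVP gives 12.8 kcal/mol, 0.3 kcal/mol away, inside the margin.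

How often such an estimate holds was counted on some computed cases of the class; for further cases it may hold less often.

On the same geometries the more reliable ωB97M-V/def2-TZVP gives this step a reaction energy of +20.6 kcal/mol.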